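What is the barrier of the step `COC(=O)C[N:5]=[N+:7]=[N-:2].c1cc([C:3]#[CH:6])co1>>COC(=O)C[n:5]1[n:7][n:2][c:3](-c2ccoc2)[cH:6]1`, and how does the quoted number depend on what is counted? In the azide `COC(=O)C[N:5]=[N+:7]=[N-:2]`, N5 bears a methylene group, which bears the ester group; N7 stands between N5 and the terminal N2. In the alkyne `[CH:6]#[C:3]c1ccoc1`, C3 bears the furan ring and C6 bears the terminal hydrogen. Two bonds form, N5-C6 and N2-C3, and the product holds a ring of five atoms. As drawn, from left to right, this step is a 1,3-dipolar cycloaddition of an azide to an alkyne.

The forecaster expected the ester group to have a small effect on the azide through the saturated carbon between them. The forecaster expected the furan ring to raise the donor ability of the alkyne. It reasoned that the azide would have to bend and the alkyne would have to lose linearity before the bonds had formed. It thought the two reactants poorly matched electronically, and it expected a slow step. For the overall change the forecaster reasoned that two pi bonds would be traded for two sigma bonds. It expected an exothermic step with the furan ring gaining conjugation to the new ring.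

For the energies, the level is ωB97M-V/def2-TZVP//B3LYP-D3(BJ)/def2-SVP in the gas phase, the energies are given in electronic energy and a barrier is counted from the separated molecules, unless something else is named. The calculation finds a 19.5 kcal/mol barrier at ωB97M-V/def2-TZVP//B3LYP-D3(BJ)/def2-SVP in the gas phase, in electronic energy, above the separated molecules. The blind forecast of 24.0 kcal/mol for the barrier in electronic energy above the separated molecules at ωB97M-V/def2-TZVP//B3LYP-D3(BJ)/def2-SVP in the gas phase came out 4.5 kcal/mol too high.

The first correction is zero-point energy, which brings a 20.2 kcal/mol barrier at ωB97M-V/def2-TZVP//B3LYP-D3(BJ)/def2-SVP in the gas phase, in electronic energy with zero-point energy, above the separated molecules. Enthalpy comes next, with a 19.9 kcal/mol barrier at ωB97M-V/def2-TZVP//B3LYP-D3(BJ)/def2-SVP in the gas phase, in enthalpy, above the separated molecules. Free energy then gives a 31.8 kcal/mol barrier at ωB97M-V/def2-TZVP//B3LYP-D3(BJ)/def2-SVP in the gas phase, in free energy (harmonic, 1 atm), above the separated molecules. With the low modes treated after Grimme, the figure is a 33.4 kcal/mol barrier at ωB97M-V/def2-TZVP//B3LYP-D3(BJ)/def2-SVP in the gas phase, in free energy (low modes after Grimme, 1 atm), above the separated molecules.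

The standard state of a free energy for dissolved molecules is the fixed concentration at which each species is taken to stand. The molar standard state, combined with the Grimme treatment, gives a 31.5 kcal/mol barrier at ωB97M-V/def2-TZVP//B3LYP-D3(BJ)/def2-SVP in the gas phase, in free energy (low modes after Grimme, 1 M), above the separated molecules.

The same structures now serve for other levels. Side by side, one set of structures, the saddle point and the minima on both sides as optimised at B3LYP-D3(BJ)/def2-SVP, gives a barrier in electronic energy above the separated molecules in the gas phase of 13.8 kcal/mol at B3LYP-D3(BJ)/def2-SVP, 13.0 kcal/mol at B3LYP-D3(BJ)/6-31G(d), 17.7 kcal/mol at B3LYP-D3(BJ)/def2-TZVP, 19.5 kcal/mol at M06-2X/6-311+G(d,p) and 19.5 kcal/mol at ωB97M-V/def2-TZVP.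

Solvent models come at the end of the comparison. For the first of them, at B3LYP-D3(BJ)/def2-SVP, in electronic energy, a conductor-like polarizable continuum model of acetonitrile in place of the gas phase raises the barrier, counted from the separated molecules, by 1.8 kcal/mol. For the second, at B3LYP-D3(BJ)/def2-SVP, in electronic energy, the SMD (solvation model based on density) continuum model of toluene in place of the gas phase moves the barrier, counted from the separated molecules, by 0.3 kcal/mol: the two values count as about the same.

The path ends with a reaction energy of -69.5 kcal/mol at ωB97M-V/def2-TZVP//B3LYP-D3(BJ)/def2-SVP in the gas phase, in electronic energy, between the minima at the two ends of the path. The separate molecules give a reaction energy of -74.5 kcal/mol at ωB97M-V/def2-TZVP//B3LYP-D3(BJ)/def2-SVP in the gas phase, in electronic energy, between the separate, relaxed molecules of the two sides. The blind forecast of -55.0 kcal/mol for the reaction energy in electronic energy between the separate, relaxed molecules of the two sides at ωB97M-V/def2-TZVP//B3LYP-D3(BJ)/def2-SVP in the gas phase came out 19.5 kcal/mol too high.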